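`CO[c:2]1[cH:9][cH:6]o[cH:8]1.C1CC1[CH:3]=[O:1]>>CO[C:2]1=[CH:9][C@H:6]2O[C@@H:8]1[C@H:3](C1CC1)[O:1]2`

`N#C[c:2]1[cH:9][cH:6]o[cH:8]1.C1CC1[CH:3]=[O:1]>>N#C[C:2]1=[CH:9][C@H:6]2O[C@@H:8]1[C@H:3](C1CC1)[O:1]2`

As drawn, from left to right, either reaction is a hetero-Diels-Alder reaction of a diene with a heterodienophile.

The single change: the group on C2 of the furan is methoxy in the methoxy member and cyano in the cyano member, and the rest of the two drawings is identical. In both members the diene is that substituted furan, with C8 and C6 as the ring carbons bonded to the ring oxygen, and C2 and C9 as the two carbons between them. The heterodienophile in both is cyclopropanecarbaldehyde, whose carbonyl carbon C3 carries the cyclopropyl ring and is double-bonded to O1. Two bonds form, C8-C3 and C6-O1, and none is drawn as breaking outright. C3-O1 drops to a single bond, C8-C2 and C9-C6 drop to single bonds, and C2-C9 rises to a double bond. C2 gains no new bond itself: it sits next to C8, an end of the new C8-C3 bond, and C9 lies between it and C6. Each product is a bridged bicycle: a six-membered ring of C8, C2, C9, C6, O1 and C3, with the former furan oxygen as a bridge between C6 and C8. The changed group stays on C2, now a carbon of the C2-C9 double bond, and the cyclopropyl ring stays on C3.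

Gaps of 1.0 kcal/mol or less are left uncalled; the kind of energy and the level stay the same throughout: electronic energy, at B3LYP-D3(BJ)/def2-SVP; either member's barrier starts from the separated molecules; no structure is optimised anew in the solvent model: the geometries are the gas-phase ones.

For the methoxy member the barrier in the gas phase is 22.0 kcal/mol, for the cyano member it is 28.0 kcal/mol; the gap is 6.0 kcal/mol, and the lower barrier is the methoxy member's.

In a conductor-like polarizable continuum model of toluene one finds a barrier of 21.5 kcal/mol for the methoxy member and of 28.5 kcal/mol for the cyano member: the two lie 7.0 kcal/mol apart, and the methoxy member has the lower barrier.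

With the change of medium the methoxy member's barrier moves by -0.5 kcal/mol and the cyano member's by +0.5 kcal/mol; the cyano member's barrier less the methoxy member's makes a gap of +6.0 kcal/mol before the change and of +7.0 kcal/mol after, a move of 1.0 kcal/mol.

Taking the counted pairs of the class together, 507 pairs of 515 reactions, 0.5 kcal/mol is the median size of a barrier's move and 0.3 kcal/mol that of a gap's; eight of ten gaps move by 0.7 kcal/mol or less; of the 355 pairs whose gap is called in the gas phase, the order is kept in the conductor-like model of toluene by 337, turned round by none and too close to call for 18; this pair is one of those counted.

When a further pair of the class is taken up, carry the gap over from the gas phase to the conductor-like model of toluene unchanged and allow 0.7 kcal/mol, which covers eight cases of ten; a barrier by itself moves by 0.5 kcal/mol in the median, more than a gap (0.3 kcal/mol) but less than twice as far; these numbers leave aside how near the continuum model comes to the truth.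

The gap of this pair moves by 1.0 kcal/mol, which lies beyond the 0.7 kcal/mol of eight in ten; the pair's order holds: the methoxy member has the lower barrier in the gas phase and in the conductor-like model of toluene.

How often such an estimate holds was counted on some computed cases of the class; for further cases it may hold less often.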